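`CCC/C(C)=[C:2]1/[CH2:7][C:8](=O)[O:9]1`

The bonds that have to be broken here are C7-C8 and O9-C2, labelled in this drawing: `CCC/C(C)=[C:2]1/[CH2:7][C:8](=O)[O:9]1>>CCCC(C)=[C:2]=[CH2:7].O=[C:8]=[O:9]`. The step drawn here, read from left to right, is a loss of carbon dioxide from a 4-alkylidene beta-lactone to an allene.

The left side is one molecule, `CCC/C(C)=[C:2]1/[CH2:7][C:8](=O)[O:9]1`, built around a four-membered ring of three carbons and one oxygen. The ring carbon C2 carries an exocyclic double bond to a carbon bearing a methyl group and a propyl group. C7 is a methylene carbon with two hydrogens. C8 is the carbonyl carbon of the lactone, its carbonyl oxygen outside the ring, and O9 is the ring oxygen. The right side has two molecules: the allene `C=C=C(C)CCC` and carbon dioxide `O=C=O`.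

C7-C8 breaks, which detaches the methylene carbon from the carbonyl carbon. O9-C2 breaks in the same step, and that cuts the ring at a second place. What is new on the product side lies on links the ring already has. C7-C2 rises to a double bond, with C2 now the central carbon of the allene and C7 its methylene end. C8-O9 rises to a double bond, and C8 ends up as the carbon of carbon dioxide, double-bonded to both oxygens.

Each reaction energy is the difference between the separate, relaxed molecules of the two sides: what the product side has, less what the reactant side has; a single level serves throughout, B3LYP-D3(BJ)/def2-SVP in the gas phase, for geometries and harmonic frequencies too; in this class one molecule becomes two; free energies are for ideal gases at 298.15 K, each species at 1 atm. This step's reaction energy: 1.9 kcal/mol in electronic energy, -12.0 kcal/mol in free energy; the correction is -13.9 kcal/mol. One molecule ends as two, so vibration has turned into free motion: the entropy term alone comes to -11.7 kcal/mol; the rest of the correction, -2.2 kcal/mol, is zero-point energy and thermal enthalpy. Whatever the class, over 8,144 computed steps in which one molecule becomes two, the largest with 24 non-hydrogen atoms, the corrections centre on a median of -15.1 kcal/mol, with four in five between -17.1 kcal/mol and -13.3 kcal/mol; for a similar step of a class not counted here: take 15.1 kcal/mol off its electronic reaction energy; margin 2.0 kcal/mol. The margin is too narrow for some kinds of splitting, though, which take off about 18 kcal/mol. Within the class, over 60 counted steps, the correction has its median at -14.1 kcal/mol; -14.3 kcal/mol to -13.6 kcal/mol holds four of five; this step's own correction lies inside that range. To estimate the reaction energy in free energy of a further step of this class, take 14.1 kcal/mol off its electronic reaction energy and allow 0.5 kcal/mol, that range's farthest reach from its median; it is the correction's spread that the margin measures: how accurate the reaction energy is at this level is another matter. Worked on this step, the rule by the count of molecules gives -13.2 kcal/mol; computed: -12.0 kcal/mol; 1.2 kcal/mol apart, inside the count's margin of 2.0 kcal/mol. The class's rule, worked likewise: 1.9 kcal/mol less 14.1 kcal/mol gives -12.2 kcal/mol, 0.2 kcal/mol from the computed -12.0 kcal/mol, inside the class's margin of 0.5 kcal/mol; the nearer estimate is the class's.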